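Two rings flank the reacting atoms in `O=[N+]([O-])c1ccc([C:6]#[N+:9][CH2-:2])cc1.c1coc([C:7]#[CH:3])c1>>O=[N+]([O-])c1ccc([C:6]2=[N:9][CH2:2][C:7](c3ccco3)=[CH:3]2)cc1`: a benzene ring with a nitro group para to its point of attachment sits on C6, and a furan ring, attached through the carbon next to its oxygen, sits on C7. The step drawn here, read from left to right, is a 1,3-dipolar cycloaddition of a nitrile ylide to an alkyne. The nitrile ylide `[CH2-:2][N+:9]#[C:6]c1ccc([N+](=O)[O-])cc1` is an open chain of three reacting atoms, C6, N9 and C2. C6 bears the nitrophenyl ring and is triply bonded to N9. N9 bears a formal positive charge and is singly bonded to C2. C2 is a methylene end with two hydrogens and a formal negative charge. The alkyne `[CH:3]#[C:7]c1ccco1` brings two reacting atoms joined by a triple bond: C7, which bears the furan ring, and C3, a terminal carbon with one hydrogen. Each end of the ylide pairs with one alkyne carbon. The new bond C6-C3 joins the carbon bearing the nitrophenyl ring to the terminal alkyne carbon. The new bond C2-C7 joins the methylene end to the carbon bearing the furan ring. Two bonds form in all, and both are single bonds as drawn. In the product `O=[N+]([O-])c1ccc([C:6]2=[N:9][CH2:2][C:7](c3ccco3)=[CH:3]2)cc1`, C6, N9, C2, C7 and C3 make up a new five-membered ring. C6-N9 is a double bond there, and C3-C7 is a double bond too. C2 is now a ring methylene between N9 and C7, and the formal charges on C2 and N9 are gone. C6 bears the nitrophenyl ring, C7 bears the furan ring, and C3 bears its one hydrogen. Barriers from the separated molecules, in electronic energy, in the gas phase, on geometries optimised at B3LYP-D3(BJ)/def2-SVP. At B3LYP/def2-SVP this step's barrier is 8.6 kcal/mol, at B3LYP-D3(BJ)/def2-SVP 2.5 kcal/mol: a move by -6.1 kcal/mol. For that change the class's median is -6.4 kcal/mol over 31 steps computed alike; eight of ten lie between -11.5 kcal/mol and -5.6 kcal/mol; this step lies inside that span. A next step of this class computed alike: its barrier at B3LYP/def2-SVP plus the class's median, give or take 5.1 kcal/mol, is what to expect at B3LYP-D3(BJ)/def2-SVP: it held in eight of ten or more of these steps. This step's own sum, 2.2 kcal/mol, misses its barrier at B3LYP-D3(BJ)/def2-SVP by 0.3 kcal/mol: within the allowance; taken as it is, the barrier at B3LYP/def2-SVP misses that at B3LYP-D3(BJ)/def2-SVP by 6.1 kcal/mol; this step is one of the 31 steps counted.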